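The forecaster saw the structures, the bonds that change, the level, the medium and the question asked, and no number of the calculation lay before it. The step as drawn is `C[S@:8]([CH2:7][C:5](Cl)=[CH2:4])=[N:2]C(=O)c1ccccc1>>C[S:8][N:2](C(=O)c1ccccc1)[CH2:4][C:5](Cl)=[CH2:7]`. On the left, S8 carries a methyl group, a double bond to N2 and the methylene carbon C7. C7 is joined to C5, which bears the chlorine and a double bond to the methylene end C4, and N2 bears the benzoyl group. On the right, N2 is bonded to S8, to C4 and to the carbonyl carbon of the benzoyl group. C5 now holds the chlorine and a double bond to C7. Read from these drawings, C4-N2 forms and C7-S8 breaks, while C5-C7 rises to a double bond and C4-C5 and N2-S8 each drop to a single bond. The step drawn here, read from left to right, is a [2,3] rearrangement of an allyl sulfilimine to an N-allyl sulfenamide.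

The forecaster pictured one cyclic transition state with all of these changes in a single event. It reasoned that the polarized sulfur-nitrogen bond would be relieved of its charge as a strong carbon-nitrogen bond formed and a weak carbon-sulfur bond broke. The forecaster thought that the benzoyl group would draw electron density from N2 and slightly temper its attack on C4. The chlorine on C5 was thought to have a small effect on the barrier. The forecaster judged the change into a neutral sulfenamide to be strongly downhill, so the transition state should come early. An early transition state should leave C7-S8 stretched only modestly beyond its normal length and the C4-N2 distance still long. The forecaster concluded with a figure for the barrier and a figure for each of these two distances.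

The height of the climb is the next question. Unless something else is named, barriers are counted from the reactant at its lowest located minimum and given in electronic energy, in the gas phase, at ωB97M-V/def2-TZVP//B3LYP-D3(BJ)/def2-SVP. The calculation arrives at a barrier that comes to 27.6 kcal/mol in electronic energy above the reactant at its lowest located minimum at ωB97M-V/def2-TZVP//B3LYP-D3(BJ)/def2-SVP in the gas phase. The blind forecast of 21.0 kcal/mol for the barrier in electronic energy above the reactant at its lowest located minimum at ωB97M-V/def2-TZVP//B3LYP-D3(BJ)/def2-SVP in the gas phase turned out 6.6 kcal/mol too low. The full step carries a reaction energy that comes to -16.1 kcal/mol in electronic energy between the reactant and the product, each at its lowest located minimum at ωB97M-V/def2-TZVP//B3LYP-D3(BJ)/def2-SVP in the gas phase.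

The geometry comes next. Of the forming bond the optimised structures give C4-N2 measuring 1.46 Å at the product end of the path and C4-N2 measuring 2.34 Å at the transition state. The forecast of 2.20 Å for C4-N2 turned out 0.14 Å too short, which counts as a hit. For the breaking bond the path opens with C7-S8 measuring 1.88 Å at the reactant end of the path, and next comes C7-S8 measuring 2.41 Å at the transition state. The forecast of 2.32 Å for C7-S8 turned out 0.09 Å too short, which counts as a hit.

Electronic structure is the remaining matter, and by bond order is meant the Wiberg bond order in the IAO basis, by charge the IAO charge, at B3LYP-D3(BJ)/def2-SVP. The two reacting bonds show C4-N2 with a bond order of 0.25 at the transition state and C7-S8 with a bond order of 0.41. The allyl unit shows C5-C7 with a bond order of 1.38 and C4-C5 with a bond order of 1.53. On sulfur the calculation pairs S8 with a charge of 0.86 e at the reactant end of the path with S8 with a charge of 0.60 e at the transition state. On nitrogen the pair is N2 with a charge of -0.67 e at the reactant end of the path and N2 with a charge of -0.56 e at the transition state. The two allyl ends have their own pairs: C7 with a charge of -0.36 e at the reactant end of the path and C7 with a charge of -0.28 e at the transition state for one. For the other there are C4 with a charge of -0.28 e at the reactant end of the path and C4 with a charge of -0.22 e at the transition state.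

How far has each bond come? C4-N2 stands at 25% of its change in bond order, and C7-S8 stands at 52% of its change in bond order. Along the path C4-N2 lags behind C7-S8, and along the path the bonds change in one stage. On average the two forming and breaking bonds stand at 38% of their change in bond order at the transition state. The blind forecast that the transition state would be early holds: the saddle point is early.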